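`C[S:3][O:9][C:4](C)(C)[C:5]#[C:6]C1OCCO1`

As drawn, S3 bears a methyl group, C4 bears two methyl groups, and C6 bears an acetal carbon in the reaction `C[S:3][O:9][C:4](C)(C)[C:5]#[C:6]C1OCCO1>>C[S@@:3](=[O:9])[C:6](C1OCCO1)=[C:5]=[C:4](C)C`. The step drawn here, read from left to right, is a [2,3]-sigmatropic rearrangement of a propargylic sulfenate to an allenyl sulfoxide. The acetal carbon belongs to a dioxolane, a five-membered ring of three carbon atoms and two oxygen atoms, and it carries one hydrogen. In the reactant, S3, O9, C4, C5 and C6 form an open chain: S3 has single bonds to its methyl group and to O9; O9 links S3 to C4; C4 is a saturated carbon bonded to O9, C5 and its two methyl groups; C5 and C6 are the two carbons of an internal alkyne. The product is an allene with C4, C5 and C6 as its three carbons: C4 is the end with the two methyl groups, C5 is the middle carbon and bears no substituent, and C6 is the end with the dioxolane ring and the sulfinyl group. In the product, S3 is bonded to its methyl group, to C6 and to O9, and the drawing gives it a defined configuration. The new bond is C6-S3, joining the two ends of the chain. The bond that is gone is C4-O9. O9-S3 and C5-C4 are single in the reactant and double in the product; C6-C5 is triple in the reactant and double in the product. All energies are electronic energies in the gas phase; reaction energies are differences between the reactant and the product, each at its lowest located minimum; the geometries come from B3LYP-D3(BJ)/def2-SVP and stay the same at both levels. From M06-2X/def2-TZVP to ωB97M-V/def2-TZVP this step's reaction energy goes from -0.8 kcal/mol to -3.2 kcal/mol; that is a shift of -2.4 kcal/mol. For this class (138 counted steps), the shift has its median at -2.6 kcal/mol; -3.4 kcal/mol to -1.9 kcal/mol holds eight of ten; this step is not among those counted; it lies inside that span. With a further step of this class in hand, its reaction energy at M06-2X/def2-TZVP less 2.6 kcal/mol stands for the one at ωB97M-V/def2-TZVP, usually to within 0.8 kcal/mol, that span's farthest reach from its median; the margin tells how well the one level can stand in for the other in this class, not how accurate either is. For this step the rule yields -0.8 kcal/mol less 2.6 kcal/mol, that is -3.4 kcal/mol; at ωB97M-V/def2-TZVP the calculation gives -3.2 kcal/mol; the two values lie 0.2 kcal/mol apart, inside the margin; taken over unchanged, the value at M06-2X/def2-TZVP would lie 2.4 kcal/mol from the one at ωB97M-V/def2-TZVP.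

How often such an estimate holds was counted on some computed cases of the class; for further cases it may hold less often.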